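`C[C:8](=[O:5])[C:10](c1ccccn1)=[C:1]=[O:3].[CH:4]#[CH:9]>>C[c:8]1[o:5][cH:4][cH:9][c:1](=[O:3])[c:10]1-c1ccccn1`

`C[C:8](=[O:5])[C:10](C(F)(F)F)=[C:1]=[O:3].[CH:4]#[CH:9]>>C[c:8]1[o:5][cH:4][cH:9][c:1](=[O:3])[c:10]1C(F)(F)F`

Each of the two reactions drawn here, read from left to right, is a [4+2] cycloaddition of an alpha-oxoketene with an alkyne to a 4H-pyran-4-one.

The single change between the two structures is the group on C10: the 2-pyridyl member carries a pyridine ring there, bonded through the ring carbon beside the ring nitrogen, and the trifluoromethyl member carries a trifluoromethyl group. In each member one reactant is the alpha-oxoketene. Its C10 is bonded to the carbonyl carbon C8, which bears O5 and a methyl group, and is doubly bonded to the ketene carbon C1, which is doubly bonded to O3. The other reactant is ethyne, with C4 and C9 joined by a triple bond. Two bonds form, O5-C4 and C1-C9. In the drawn product O5-C8 drops to a single bond, C10-C1 drops to a single bond, C8-C10 rises to a double bond, and C4-C9 drops to a double bond. C10 is an end of neither new bond; it stands next to C1, an end of C1-C9, inside the chain of O5, C8, C10 and C1. Each product is a six-membered ring with one ring oxygen and a ring ketone. The methyl group stays on C8, and C1 keeps O3 as the ketone oxygen.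

The two barriers have the same kind of zero: the separated molecules; a gap is called only where it is larger than 1.0 kcal/mol; electronic energy and the level B3LYP-D3(BJ)/def2-SVP apply to every barrier here; one set of geometries, from the gas phase, serves both media.

For the 2-pyridyl member the barrier in the gas phase is 20.2 kcal/mol, for the trifluoromethyl member it is 15.1 kcal/mol, a gap of 5.1 kcal/mol with the trifluoromethyl member as the lower.

In a conductor-like polarizable continuum model of toluene the calculation gives 21.4 kcal/mol for the 2-pyridyl member and 16.3 kcal/mol for the trifluoromethyl member: the trifluoromethyl member has the lower barrier, by 5.1 kcal/mol.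

With the change of medium the 2-pyridyl member's barrier moves by +1.2 kcal/mol and the trifluoromethyl member's by +1.2 kcal/mol; the gap, the trifluoromethyl member's barrier less the 2-pyridyl member's, stays at -5.1 kcal/mol: unchanged to the tenth.

Over 301 counted pairs, made of 218 reactions of this class, a barrier's move has a median size of 1.4 kcal/mol, a gap's move one of 0.2 kcal/mol, and eight of ten gaps move by no more than 0.4 kcal/mol; 196 of the pairs have a gap that is called in the gas phase: in the conductor-like model of toluene the order is kept in 181 of these, turned round in none and too close to call in 15; this pair is among those counted.

Should a further pair of this class come up, the gap in the gas phase carries over to the conductor-like model of toluene as it is, within 0.4 kcal/mol in eight cases of ten; a single barrier is another matter: its median move, 1.4 kcal/mol, is at least twice the gap's, 0.2 kcal/mol; how true the continuum model is lies outside these numbers.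

Here the gap moves by 0.0 kcal/mol, which is within the allowance of 0.4 kcal/mol; the order of the two holds, with the trifluoromethyl member the lower in the gas phase as in the conductor-like model of toluene.

How often such an estimate holds was counted on some computed cases of the class; for further cases it may hold less often.

The gas-phase barriers are better taken from ωB97M-V/def2-TZVP, which on the same geometries gives 26.4 kcal/mol for the 2-pyridyl member and 22.4 kcal/mol for the trifluoromethyl member.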